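In `C/[CH:8]=[CH:7]/[CH:5]=[CH:9]\[C:1](c1ccco1)=[C:3]=O>>C[C@H:8]1[CH:7]=[CH:5][CH:9]=[C:1](c2ccco2)[C:3]1=O`, the bond that has to be made is C3-C8: it joins C8, the chain carbon that carries the methyl group, to C3, the ketene carbon that carries the oxygen. No bond has to be broken outright. C3-C1 drops to a single bond, and so do C9-C5 and C7-C8. C1-C9 rises to a double bond, and so does C5-C7. The carbon-oxygen bond at C3 is drawn double on both sides of the arrow. The furan ring stands on C1 in reactant and product alike, and C8 keeps its methyl group and its hydrogen, becoming the stereocentre of the product. The product has a new ring of six carbon atoms, beside the furan ring, which is drawn alike on both sides. Between C3 and C8 this ring runs through C1, C9, C5 and C7.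

As drawn, from left to right, this step is a six-electron ring closure of a dienylketene to a cyclohexa-2,4-dienone.

The two drawn ends leave open what lies between them, and the pair C3 and C8 is the thread by which the path can be followed. Throughout this discussion, the level is B3LYP-D3(BJ)/def2-SVP in the gas phase and the energies are given in electronic energy, unless something else is named; a barrier is counted from the minimum at the reactant end of the path. Bond orders are Wiberg bond orders in the IAO basis and charges are IAO charges.

Where does the transition state lie on the way to C3-C8? The transition state comes at 47% of the stretch of the path in which the bonds change. At that point the atoms to look at are C3 and C8: 47% into the stretch of the path in which the bonds change, the electronic energy at B3LYP-D3(BJ)/def2-SVP in the gas phase stands at 5.0 kcal/mol above the minimum at the reactant end of the path; C3-C8 is 2.24 Å long (bond order 0.26).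

How high is the barrier to forming C3-C8? The calculation finds a 5.0 kcal/mol barrier in electronic energy above the minimum at the reactant end of the path at B3LYP-D3(BJ)/def2-SVP in the gas phase for this step. Beside it stands an 8.8 kcal/mol barrier in electronic energy above the minimum at the reactant end of the path at ωB97M-V/def2-TZVP//B3LYP-D3(BJ)/def2-SVP in the gas phase.

How far has the bond change come at the transition state? Judged by how far the bond change has come at the transition state, 26% (under 40% early, over 60% late), the transition state is early; the per cent of the stretch says where it lies on the way, which is another measure.

And where along the stretch does C3-C8 reach half of its change? C3-C8 reaches half of its change at 62% of the stretch of the path in which the bonds change. The path has a single stage.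

Then C3 and C8 are again the atoms to look at: 96% into the stretch of the path in which the bonds change, the electronic energy at B3LYP-D3(BJ)/def2-SVP in the gas phase stands at 17.2 kcal/mol below the minimum at the reactant end of the path; C3-C8 is 1.65 Å long (bond order 0.89). At 96% of that stretch the path is not yet at its end: the energy there lies 11.1 kcal/mol above the minimum at the product end of the path. The step has a reaction energy in electronic energy between the minima at the two ends of the path at B3LYP-D3(BJ)/def2-SVP in the gas phase that comes to -28.3 kcal/mol.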